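How far along its path does the saddle point of this step lie, and does the step go with others of its kind?

Let us begin with what the drawing itself offers, the groups on and beside the reacting atoms. Here is the reaction with those atoms labelled: `Brc1ccc(-c2cccc[c:8]2[N+:3]#[C-:5])cc1>>Brc1ccc(-c2cccc[c:8]2[C:5]#[N:3])cc1`. On the left, C8 is a carbon of a benzene ring, and it carries the isocyano group. N3 is the atom bonded to C8, and C5 is the terminal atom of the group, bonded to N3 alone. The formal charges of the molecule sit on this group, plus on N3 and minus on C5. Right beside C8 in the same ring stands the carbon that bears a second benzene ring. On its other side, C8 has a plain ring carbon with a hydrogen on it. The second ring carries a bromine atom para to the link between the two rings.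

The step drawn here, read from left to right, is a rearrangement of an isocyanide to a nitrile.

Now let us walk through the bonds that change, taking them one at a time. C8-C5 forms: the ring carbon becomes bonded to the atom that was the terminal one on the left. C8-N3 breaks: the ring carbon parts from the atom that held it to the group. N3 and C5 stay bonded to each other, and that link is drawn as a triple bond on both sides of the arrow. What differs is which of the two atoms stands on the ring. In the product, C5 sits on C8 and N3 is the terminal atom, so the group is now a cyano group. The formal charges of the reactant are gone from the drawing of the product. The neighbouring carbon, the second ring and the bromine atom appear in the same places on both sides, and none of them carries a label. Both sides hold the same atoms, and the change in connection is confined to C8, N3 and C5. Those are the three atoms to keep in view as the path runs from the saddle point down to both ends.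

Energies are electronic, at B3LYP-D3(BJ)/def2-SVP in the gas phase, counted from the minimum at the reactant end of the path; how far a bond has come means the share made of its change in Wiberg bond order between the path's two ends. The step has a barrier of 42.1 kcal/mol and a reaction energy of -19.4 kcal/mol. The saddle point in numbers: C8-C5 1.64 Å (bond order 0.69) and C8-N3 1.79 Å (bond order 0.45). On the mean the two forming and breaking bonds have come 61% of their way at the saddle point; the 195 steps of its class computed alike show a median of 61%, eight of ten between 53% and 62%: this step lies at that median. Three classes computed alike, in the order of their median reaction energies, each with that median and with the median of how far the bonds have come at its saddle points: 410 steps of the kind a 1,3-dipolar cycloaddition of a nitrile sulfide to an alkene: -33.6 kcal/mol, 27%; this step's own class, 195 steps: -19.3 kcal/mol, 61%; 45 steps of the kind a loss of dihydrogen from a cyclohexa-1,4-diene to an arene: -3.4 kcal/mol, 47%. At the more reliable ωB97M-V/def2-TZVP the median reaction energy for the 1,3-dipolar cycloaddition of a nitrile sulfide to an alkene would be about -44 kcal/mol in place of -33.6 kcal/mol.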